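The bond to be made in `Clc1ccc(-c2cc[n:2][c:9]([N:3]=[N+:8]=[N-:7])c2)cc1>>Clc1ccc(-c2cc[n:2]3[n:7][n:8][n:3][c:9]3c2)cc1` is N2-N7, and no bond has to be broken. N2 is the pyridine nitrogen. N7 is the terminal nitrogen of the azide group.

What links these two atoms in the reactant? Along the drawn bonds the chain runs from N2 to C9, from C9 to N3, from N3 to N8 and from N8 to N7. C9 is the ring carbon next to N2, and it bears the azide group through N3. So the azide chain starts at the neighbour of N2, and a bond between N2 and N7 closes a loop through C9.

What does that loop become in the product? The product as drawn has a new ring of five atoms, four of them nitrogen and one carbon, fused along one edge to the six-membered ring. N2 and C9 are the two atoms that both rings share. N2 now has three ring bonds, two inside the old ring and one to N7.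

What happens to the bonds already there? Two of them change in order, and neither is made or broken: C9-N3 gains double-bond character, and N8-N7 gives up bond order. The drawn formal charges go as well: N8 carries a plus charge and N7 a minus charge in the reactant, and the product as drawn has neither.

Does the chlorophenyl group take part? It stands on the ring carbon opposite N2, and none of the bonds that change lies at that carbon or in that group.

How high is the barrier to this closure?

Energies are electronic, at B3LYP-D3(BJ)/def2-SVP; the barrier is counted from the minimum at the reactant end of the path; each number in a solvent rests on single points at the gas-phase geometries and is set against the gas phase; 0.5 kcal/mol or less counts as about the same. The calculation finds a barrier of 20.6 kcal/mol in the gas phase. With the conductor-like model, acetonitrile lowers the barrier by 1.4 kcal/mol; toluene lowers it by 0.7 kcal/mol. With SMD, acetonitrile lowers the barrier by 2.2 kcal/mol; toluene lowers it by 1.3 kcal/mol. Between the conductor-like model and SMD the barrier differs most for acetonitrile: by 0.8 kcal/mol, SMD's being the lower.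

By charge is meant the IAO charge. The labelled atoms are the pyridine nitrogen N2, its ring neighbour C9 and the three azide nitrogens N3, N8 and N7, and at them N2-N7 forms, C9-N3 gains double-bond character and N8-N7 gives up bond order. The labelled atoms bear 0.37 e less charge, whatever its sign, at the transition state than at the reactant end of the path. In every 100 steps computed alike whose labelled atoms bear over 0.10 e less charge, signs aside, at the transition state, acetonitrile in the conductor-like model lowers the barrier in 31, raises it in 34 and leaves it about the same in 35: this step belongs to the 31 with the lower barrier; in SMD acetonitrile lowers this step's barrier.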